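The acetoxy member is `COC(=O)[N-:6]/[N+:9](C)=[N:5]/C.CC(=O)O[CH:8]=[CH2:1]>>COC(=O)[N:6]1[N:9](C)[N:5](C)[CH2:1][C@@H:8]1OC(C)=O`, and the methoxycarbonyl member is `COC(=O)[N-:6]/[N+:9](C)=[N:5]/C.COC(=O)[CH:8]=[CH2:1]>>COC(=O)[N:6]1[N:9](C)[N:5](C)[CH2:1][C@@H:8]1C(=O)OC`. Taken from left to right as drawn, the one reaction is a 1,3-dipolar cycloaddition of an azimine to an alkene and so is the other.

The group on C8 is the single change between the two structures: the acetoxy member bears an acetoxy group there, bonded to C8 through its oxygen atom, and the methoxycarbonyl member bears a methoxycarbonyl group, bonded to C8 through its carbonyl carbon. The left-hand side of each reaction holds two molecules. One is the same azimine in both members, an open chain of three nitrogen atoms, N5, N9 and N6, with a double bond N5-N9, a formal positive charge on N9 and a formal negative charge on N6. Methyl groups stand on N5 and N9, and N6 carries a methoxycarbonyl group of its own, which is no part of the change between the members. The other molecule is the alkene, with the double bond C1-C8, a methylene end at C1 and the changed group on C8. The right-hand side of each reaction holds one molecule, a five-membered ring of N6, N9, N5, C1 and C8, free of formal charges. The new bonds are N5-C1 and N6-C8, and they close the ring. N5-N9 drops to a single bond, and C1-C8 drops to a single bond. The changed group sits directly on an atom whose bonds change, on both sides of the reaction: on the left-hand side on the alkene carbon C8, on the right-hand side on the ring carbon C8, next to N6 and C1.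

The four reaction energies are computed at B3LYP-D3(BJ)/def2-SVP for the gas phase; both reaction energies are defined alike: the difference between the separate, relaxed molecules of the two sides, with the left-hand side subtracted; the structures of reactants and products were optimised once, at B3LYP-D3(BJ)/def2-SVP, and their harmonic frequencies come from that level too; reaction energies are ranked with their signs, the more negative being the lower, and not ranked at 1.0 kcal/mol or less apart; in the zero-point-corrected energy each molecule's electronic energy is raised by the zero-point energy of its harmonic vibrations. For the reaction energy in electronic energy the calculation returns -50.1 kcal/mol for the acetoxy member and -46.7 kcal/mol for the methoxycarbonyl member; the difference comes to 3.4 kcal/mol, and the lower value belongs to the acetoxy member. The acetoxy member's reaction energy in the zero-point-corrected energy amounts to -45.7 kcal/mol, the methoxycarbonyl member's to -42.4 kcal/mol; the difference comes to 3.3 kcal/mol, and the lower value belongs to the acetoxy member. On paper, the methoxycarbonyl member's reaction forwards and the acetoxy member's backwards add up to an exchange, whose energy is the methoxycarbonyl member's reaction energy less the acetoxy member's. On going from electronic energy to the zero-point-corrected energy the reaction energy of the acetoxy member shifts by +4.4 kcal/mol, the one of the methoxycarbonyl member by +4.3 kcal/mol; the difference was +3.4 kcal/mol and becomes +3.3 kcal/mol: a change of 0.1 kcal/mol. For 289 pairs from 214 reactions of the class, signs aside, the median is 4.7 kcal/mol for a reaction energy's shift and 0.2 kcal/mol for a difference's change, and 0.5 kcal/mol bounds the change in eight pairs out of ten; a lower member is named in electronic energy in 224 pairs; in the zero-point-corrected energy that member stays lower in 217, gives way in none, and the call is too close in 7; this pair is part of that count. Looking ahead to the next pair of this class, no correction is applied: the difference in electronic energy is taken over in the zero-point-corrected energy, and eight times out of ten that misses by 0.5 kcal/mol or less; the ranking is kept in 217 of 224 ranked pairs; the 0.2 kcal/mol of a difference compares with 4.7 kcal/mol for a reaction energy on its own: at least double; what is measured is the change of the kind of energy, not the error of the harmonic treatment. Held against that rule, this pair's difference changes by 0.1 kcal/mol, within the rule's 0.5 kcal/mol; the acetoxy member stays the lower member, in electronic energy and in the zero-point-corrected energy.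

How often such an estimate holds was counted on some computed cases of the class; for further cases it may hold less often.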